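Given `[Br:7][CH2:3]CCC[N:9](C/C=C/C(Nc1cc2c(ncnc2Nc2ccc(F)c(c2)Cl)s1)=O)CC1COC1>>[CH2:3]1[N+:9](CC2COC2)(C/C=C/C(Nc2sc3c(c(ncn3)Nc3ccc(c(c3)Cl)F)c2)=O)CCC1.[Br-:7]`, the forecaster thought of charge: a neutral molecule would have to give a cation and an anion. As drawn, the step is a cyclisation in which an amine expels bromide from its own chain. In the drawing, N9 carries three carbon arms, and one of them is the four-carbon chain that ends in C3 and Br7. N9-C3 forms and C3-Br7 breaks. The product holds a new five-membered ring and a nitrogen with a formal positive charge, beside a bromide anion.

What would that charge cost? The forecaster reasoned that nothing would solvate the developing separation in the gas phase. It argued that this should be the main reason for the barrier. What might pay some of it back? The closure of a five-membered ring was thought to be cheap, with only a few rotors of the tether frozen. Bromide should be a good leaving group, and the nitrogen should be fairly nucleophilic. The forecaster expected the allylic and oxetanylmethyl groups to withdraw slightly. The tether would keep the approach from being fully linear, and that bend at C3 should cost a little. From this balance the forecaster judged a single figure for the barrier.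

And the lengths? The forecaster reasoned that the cost of separating charge in the gas phase would force C3-Br7 to stretch far beyond its normal length before ionic character paid off. It expected N9-C3 to be fairly short by then, above its final length but clearly partial.

How high, then, is the barrier? Behind both energies and geometries stands a neural network potential, OrbMol v2. Throughout, counting starts at the minimum on the reactant side, in gas-phase free energy (298 K, 1 atm, low modes treated after Grimme). The climb comes out as a barrier of 27.5 kcal/mol. The blind forecast of 25.0 kcal/mol for the barrier proved 2.5 kcal/mol too low. A single starting conformer underlies the barrier.

What of the balance between the two sides? The step as drawn carries a 4.5 kcal/mol reaction energy, from the first minimum to the last, with the products still together as an ion pair.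

How much of each bond exists at the saddle point? Here, bond orders are Wiberg's, by GFN2-xTB. The calculation assigns an N9-C3 bond order of 0.36 at the saddle and a C3-Br7 bond order of 0.51.

Now the bond to bromine. The optimised structures have C3-Br7 at 1.95 Å at the path's start and a C3-Br7 distance of 2.55 Å at the transition state. The forecast of 2.55 Å for C3-Br7 turned out right to the printed digit.

That leaves the new bond, which needs a reference too. The calculation places an N9-C3 distance of 1.52 Å at the path's product end beside N9-C3 at 2.01 Å at the transition state. The guess of 2.02 Å for N9-C3 proved 0.01 Å too long. The potential was built to copy ωB97M-V in def2-TZVPD. The uphill reaction energy belongs to the gas phase. A polar solvent stabilises the ammonium and bromide ions, and there such a ring closure runs downhill.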